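How high is the barrier when two rings joined by a single bond must swing past each other through a common plane? Energies and geometries were taken from OrbMol v2, a neural network potential. The question here concerns one axis in each of a set of halogenated aromatic compounds, and the answer starts from what the drawings place on either side of that axis.

The opening case is `c1([c:5]([c:2]([c:1]([F:8])cc1)-[c:3]1[n:6](-[c:4]2ccc(Cl)cc2)c(Cl)n[c:7]1Cl)F)OC`, molecule A. Its bond C2-C3 joins a benzene ring, which holds a methoxy group next to C5, to an imidazole ring, which holds a chlorine on the carbon between its nitrogens. Of the four atoms beside the axis of molecule A, C7 bears a chlorine, N6 bears an aryl ring, C1 bears a fluorine and C5 bears a fluorine. That aryl ring holds a chlorine opposite its point of attachment. In the flat form of molecule A C1 lines up with N6, and C5 with C7.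

The next case is `[c:10]1(ccc[c:15](F)[c:14]1-[n:12]1[c:9](-[c:16]2cc(Cl)ccc2)n[nH][c:13]1=S)[F:11]`, molecule B. Its bond N12-C14 runs from a triazole nitrogen to a benzene ring, and another triazole nitrogen carries a hydrogen. Around N12-C14 of molecule B, C13 bears a sulfur substituent, C9 bears an aryl ring, C10 bears a fluorine and C15 bears a fluorine. The sulfur is joined to C13 by a double bond, and the aryl ring on C9 holds a chlorine at a meta position. At the transition state C9 of molecule B faces C10 and C13 faces C15.

The final case is `[cH:20]1nc([n:18](-[c:19]2ccc(cc2)OC(F)(F)F)[c:17]1-[c:23]1[c:21](ccc[c:24]1[F:22])F)Cl`, molecule C. Its bond C23-C17 links a benzene ring to an imidazole ring with a chlorine on the carbon between its nitrogens. Around C23-C17 of molecule C, C21 bears a fluorine, C24 bears a fluorine, C20 bears a hydrogen and N18 bears an aryl ring. That aryl ring holds a trifluoromethoxy group opposite its point of attachment. Going through the plane brings C24 of molecule C past C20 and C21 past N18.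

In each the step is a biaryl-type turn through the plane. How do the barriers rank across the set? The geometry along each path comes first, beginning with the ring angles. Before the turn the angle between the two ring planes of molecule A is about 60°, at the transition state 6°, after the turn about 65°. N6-C4 of molecule A turns as well on the way. Where C1 of molecule A passes N6, F8···C4 closes to 2.46 Å at the transition state.

The triazole case runs along the same lines. The twist about N12-C14 of molecule B reads 4° at the saddle, against about 70° before the turn and about 75° after the turn. A turn about C9-C16 of molecule B comes with the motion. On the edge where C9 of molecule B faces C10, the closest contact at the saddle point is C16···F11 at 2.47 Å.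

The last case follows the same sequence of points. At the transition state the twist about C23-C17 of molecule C comes to 0°; it is about 60° before the turn and about 60° after the turn. A turn about N18-C19 of molecule C comes with the motion. On the edge where C24 of molecule C faces C20, the closest contact at the saddle point is F22···H20 at 2.08 Å.

The potential aims to copy ωB97M-V/def2-TZVPD. The energies can now be set beside these geometries. The scale is gas-phase electronic energy, from the first minimum. The calculation returns a saddle point 22.6 kcal/mol above the start for molecule A and a saddle point 34.1 kcal/mol above the start for molecule B. It also finds a saddle point 9.3 kcal/mol above the start for molecule C. Each barrier comes from one starting conformer only.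

On the far side of each turn the path ends in a form drawn like its start. The end of molecule A lies at 0.0 kcal/mol against the start, which counts as level. The end of molecule B lies at 0.2 kcal/mol against the start, which counts as level. The end of molecule C lies at 0.1 kcal/mol against the start, which counts as level.

From the lowest barrier to the highest the order is molecule C, molecule A, molecule B. Each drawing carries its own groups around the axis. These are different molecules, so a gap in barrier need not come from the axis alone. Molecule A and molecule C share an imidazole ring, and molecule B holds a triazole ring. Each molecule has one computed transition state here, and others may exist.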